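`C[C@:8]1([CH:5]=O)[CH:9]=[CH:4][CH:2]=[C:1]1C(=O)C(F)(F)F>>C[C:8]1=[C:1](C(=O)C(F)(F)F)[CH:2]=[CH:4][C@@H:9]1[CH:5]=O`

`C[C@@:8]1([CH:5]=O)[CH:9]=[CH:4][CH:2]=[C:1]1C1CCCC1>>C[C:8]1=[C:1](C2CCCC2)[CH:2]=[CH:4][C@H:9]1[CH:5]=O`

The pair shown is made of two reactions of a single class: from left to right as drawn, a [1,5]-sigmatropic shift of an acyl group around a cyclopentadiene ring each time.

The trifluoroacetyl member and the cyclopentyl member are both built on one ring of five carbon atoms, C8, C9, C4, C2 and C1, and the bond changes are the same in both. On the left-hand side of each reaction, C8 is the saturated ring carbon: it carries a methyl group and a formyl group whose carbon is C5, and the ring's two double bonds are C9-C4 and C2-C1. On the right-hand side, the formyl group stands on C9, the other ring neighbour of C8. The new bond is C5-C9, and C5-C8 is gone. C8-C1 and C4-C2 each rise to a double bond, and C9-C4 and C2-C1 each drop to a single bond.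

One group separates the two members: a trifluoroacetyl group in the trifluoroacetyl member, a cyclopentyl group in the cyclopentyl member. It is bonded to C1 on both sides, and C1 is itself an atom whose bonds change. On the left-hand side, C1 is the ring neighbour of C8, the atom whose bond to C5 breaks. On the right-hand side, C1 is double-bonded to C8 and lies two ring bonds from C9, the atom that now holds C5.

Gas phase and electronic energy are common to the four reaction energies; both reaction energies are defined alike: the difference between the reactant and the product, each at its lowest located minimum, with the left-hand side subtracted; at neither level is a structure relaxed again: reactants and products stand as optimised at B3LYP-D3(BJ)/def2-SVP; two reaction energies within 1.0 kcal/mol of each other are too close to call; otherwise the more negative one is named as the lower.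

Taken at B3LYP-D3(BJ)/def2-SVP, the reaction energy is 1.5 kcal/mol in the trifluoroacetyl member's case and 0.1 kcal/mol in the cyclopentyl member's; the cyclopentyl member's reaction energy is the lower of the two, by 1.4 kcal/mol.

The trifluoroacetyl member has a reaction energy of 1.0 kcal/mol at B3LYP-D3(BJ)/def2-TZVP, the cyclopentyl member one of -1.1 kcal/mol; the two differ by 2.1 kcal/mol, with the cyclopentyl member the lower.

Subtracting the trifluoroacetyl member's reaction energy from the cyclopentyl member's gives the energy of a formal exchange: the cyclopentyl member's reaction forwards, the trifluoroacetyl member's backwards.

The step from B3LYP-D3(BJ)/def2-SVP to B3LYP-D3(BJ)/def2-TZVP changes the reaction energy of the trifluoroacetyl member by -0.5 kcal/mol and that of the cyclopentyl member by -1.2 kcal/mol; the difference was -1.4 kcal/mol and becomes -2.1 kcal/mol: a change of 0.7 kcal/mol.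

For this class the count runs over 155 pairs, which draw on 129 reactions: a pair's difference changes by a median of 0.2 kcal/mol, against 0.5 kcal/mol for a reaction energy alone, both as sizes; in eight pairs out of ten the change is 0.5 kcal/mol or less; a lower member is named at B3LYP-D3(BJ)/def2-SVP in 78 pairs; at B3LYP-D3(BJ)/def2-TZVP that member stays lower in 73, gives way in none, and the call is too close in 5; that count includes this pair.

For one more pair from the class, estimate the difference at B3LYP-D3(BJ)/def2-TZVP by the one at B3LYP-D3(BJ)/def2-SVP; eight times out of ten the two lie within 0.5 kcal/mol; in 73 of the 78 ranked pairs the lower member stays the same; the 0.2 kcal/mol of a difference compares with 0.5 kcal/mol for a reaction energy on its own: at least double; agreement between the two settings is counted; the accuracy of either level is a separate matter.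

This pair: a change of 0.7 kcal/mol in the difference, outside the 0.5 kcal/mol that covers eight pairs in ten; at B3LYP-D3(BJ)/def2-SVP as at B3LYP-D3(BJ)/def2-TZVP, the lower reaction energy belongs to the cyclopentyl member.

How often such an estimate holds was counted on some computed cases of the class; for further cases it may hold less often.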